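Three bonds have to be made in `O=C1CCC[C:1](Cl)=[CH:10]1.FC(F)(F)[C:9](=[O:3])[O:8][OH:2]>>O=C1CCC[C@@:1]2(Cl)[C@@H:10]1[O:2]2.FC(F)(F)[C:9]([OH:3])=[O:8]`, namely C10-O2, C1-O2 and H2-O3, and two have to be broken, O2-H2 and O2-O8. The step drawn here, read from left to right, is an epoxidation of an alkene by a peracid (the Prilezhaev reaction). In the drawn structures O2 ends up bonded to both C1 and C10, and C10-C1 drops to a single bond. On the side of the peracid, H2 ends on O3, C9-O3 drops to a single bond and O8-C9 rises to a double bond. The chlorine stays on C1, and the ring carbonyl stays next to C10. The six-membered ring of `O=C1C=C(Cl)CCC1` survives in `O=C1CCC[C@]2(Cl)O[C@H]12`, which also holds a three-membered ring with one oxygen.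

The saddle point and the minima on both sides were optimised at B3LYP-D3(BJ)/def2-SVP, and every other level taken up here is a single point on those geometries. How high is the barrier, how much energy separates the two sides, and how far do these numbers differ from level to level? The level here is B3LYP-D3(BJ)/def2-SVP in the gas phase and the kind of energy electronic energy, save where another is named; a barrier is measured from the separated molecules. The calculation gives a barrier of 9.9 kcal/mol above the separated molecules, in electronic energy at B3LYP-D3(BJ)/def2-SVP in the gas phase. For the whole step it finds a reaction energy of -47.0 kcal/mol between the separate, relaxed molecules of the two sides, in electronic energy at B3LYP-D3(BJ)/def2-SVP in the gas phase.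

What do the other levels give? Two of them share a functional and differ in basis set. The one taken up first yields a barrier of 23.0 kcal/mol above the separated molecules, in electronic energy at M06-2X/6-311+G(d,p)//B3LYP-D3(BJ)/def2-SVP in the gas phase. Its figure for the whole step is a reaction energy of -54.7 kcal/mol between the separate, relaxed molecules of the two sides, in electronic energy at M06-2X/6-311+G(d,p)//B3LYP-D3(BJ)/def2-SVP in the gas phase. From B3LYP-D3(BJ)/def2-SVP to M06-2X/6-311+G(d,p)//B3LYP-D3(BJ)/def2-SVP the barrier, counted from the separated molecules, rises by 13.1 kcal/mol; both barriers are in electronic energy in the gas phase.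

What comes of the other basis set? With it, the computed result is a barrier of 26.5 kcal/mol above the separated molecules, in electronic energy at M06-2X/def2-TZVP//B3LYP-D3(BJ)/def2-SVP in the gas phase. The whole step then comes out as a reaction energy of -52.0 kcal/mol between the separate, relaxed molecules of the two sides, in electronic energy at M06-2X/def2-TZVP//B3LYP-D3(BJ)/def2-SVP in the gas phase. From B3LYP-D3(BJ)/def2-SVP to M06-2X/def2-TZVP//B3LYP-D3(BJ)/def2-SVP the barrier, counted from the separated molecules, rises by 16.6 kcal/mol; both barriers are in electronic energy in the gas phase.

A third level keeps that basis set and takes another functional. How high is the barrier there? Its single point shows a barrier of 21.9 kcal/mol above the separated molecules, in electronic energy at ωB97M-V/def2-TZVP//B3LYP-D3(BJ)/def2-SVP in the gas phase. For the whole step the same single point shows a reaction energy of -49.7 kcal/mol between the separate, relaxed molecules of the two sides, in electronic energy at ωB97M-V/def2-TZVP//B3LYP-D3(BJ)/def2-SVP in the gas phase. From B3LYP-D3(BJ)/def2-SVP to ωB97M-V/def2-TZVP//B3LYP-D3(BJ)/def2-SVP the barrier, counted from the separated molecules, rises by 12.0 kcal/mol; both barriers are in electronic energy in the gas phase.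

The remaining level returns to the basis set met at the start of this series, with a functional of its own. The calculation there arrives at a barrier of 18.5 kcal/mol above the separated molecules, in electronic energy at ωB97X-D/6-311+G(d,p)//B3LYP-D3(BJ)/def2-SVP in the gas phase. The whole step stands at a reaction energy of -52.1 kcal/mol between the separate, relaxed molecules of the two sides, in electronic energy at ωB97X-D/6-311+G(d,p)//B3LYP-D3(BJ)/def2-SVP in the gas phase. From B3LYP-D3(BJ)/def2-SVP to ωB97X-D/6-311+G(d,p)//B3LYP-D3(BJ)/def2-SVP the barrier, counted from the separated molecules, rises by 8.6 kcal/mol; both barriers are in electronic energy in the gas phase.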